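Structures come first, so I write the step down: `CC(C)(c1ccoc1)[C:7]#[CH:2].C1CO[BH:3]O1>>CC(C)(c1ccoc1)[C:7](=[CH2:2])[B:3]1OCCO1`. Now the groups. C2 is the open end of the alkyne and carries one hydrogen. C7 is the inner alkyne carbon. Its neighbour is a quaternary carbon with two methyl groups and a furan ring. That one quaternary carbon stands between C7 and the furan ring. The partner holds a five-membered ring of one boron, two oxygens and two carbons. B3 is bonded to both ring oxygens and to H3. As drawn, from left to right, this step is a hydroboration of an alkyne by a free monomeric borane, boron and hydrogen adding to one side over four centres.

Next, the bonds that must change. I count them off the drawing. C7-B3 forms. C2-H3 forms. B3-H3 breaks. C7-C2 is triple on the left of the arrow and double on the right. So B3 ends up on C7, next to the quaternary carbon, and H3 ends up on C2. C2 then carries two hydrogens, a methylene end. B3 has three neighbours on the left: two oxygens and H3. On the right it again has three: two oxygens and C7.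

That settles the drawing. I commit to it and turn to the calculation. The level is B3LYP-D3(BJ)/def2-SVP in the gas phase, the energies are given in electronic energy and a barrier is counted from the complex of the two partners, unless something else is named. Bond orders are Wiberg bond orders in the IAO basis.

I keep my eye on C7, C2, B3 and H3. Where does the transition state lie? The transition state lies at 52% of the stretch of the path in which the bonds change. The three bonds to read there are C7-B3, C2-H3 and B3-H3. The point at 52% of the stretch of the path in which the bonds change has an electronic energy at B3LYP-D3(BJ)/def2-SVP in the gas phase of 37.8 kcal/mol above the complex of the two partners, with 1.77 Å for C7-B3 (bond order 0.52), 1.69 Å for C2-H3 (0.17), 1.27 Å for B3-H3 (0.65). How high is the climb? It comes out as a barrier of 37.8 kcal/mol at B3LYP-D3(BJ)/def2-SVP in the gas phase, in electronic energy, above the complex of the two partners. Beside it stands a barrier of 40.0 kcal/mol at ωB97M-V/def2-TZVP//B3LYP-D3(BJ)/def2-SVP in the gas phase, in electronic energy, above the complex of the two partners. How far have the three bonds come at the transition state? At the transition state the three forming and breaking bonds stand, on average, at 34% of their change in bond order; under 40% counts as early and over 60% as late, so it is early; the per cent of the stretch measures something else, the place on the way. Along the path the bonds change in one stage.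

I note that and move on. Then I read B3-H3, C7-B3 and C2-H3 once again, down the other side of the barrier. The point at 99% of the stretch of the path in which the bonds change has an electronic energy at B3LYP-D3(BJ)/def2-SVP in the gas phase of 7.2 kcal/mol below the complex of the two partners, with 1.51 Å for C7-B3 (bond order 0.92), 1.11 Å for C2-H3 (0.90), 2.01 Å for B3-H3 (0.04). From the point at 99% of that stretch the energy has 36.2 kcal/mol yet to fall to the minimum at the product end of the path. The whole path has a reaction energy of -43.4 kcal/mol at B3LYP-D3(BJ)/def2-SVP in the gas phase, in electronic energy, between the minima at the two ends of the path.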